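At the reactant end of the path stands the thiosulfinate `CC(C)C[S@@:4](=[O:6])[S:1][CH2:3]c1ccccc1`. Its sulfur S4 carries the oxygen O6 by a double bond as drawn, an isobutyl group, and a single bond to the other sulfur, S1. S1 is bonded in turn to the carbon C3. C3 is a methylene carbon: it holds a phenyl ring and two hydrogens, one of which is H3. The atoms O6, S4, S1 and C3 form an open chain, H3 is bonded to its C3 end, and O6 at the other end bears no hydrogen. The step as drawn is `CC(C)C[S@@:4](=[O:6])[S:1][CH2:3]c1ccccc1>>CC(C)C[S:4][OH:6].c1ccc([CH:3]=[S:1])cc1`. The step drawn here, read from left to right, is a syn elimination of a thiosulfinate over five centres, giving a thiocarbonyl compound and a sulfenic acid. On the right-hand side stand the sulfenic acid `CC(C)C[S:4][OH:6]`, which holds S4, O6 and H3, and the thiocarbonyl compound `[S:1]=[CH:3]c1ccccc1`, which holds C3 and S1. Reading the two sides against each other gives the bonds in play: H3-O6 forms, H3-C3 breaks and S1-S4 breaks. In the same step C3-S1 rises to a double bond and S4-O6 drops to a single bond. The reacting atoms H3, C3, S1, S4 and O6 form a ring of five atoms at the transition state.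

The level is B3LYP-D3(BJ)/def2-SVP in the gas phase, the energies are given in electronic energy and a barrier is counted from the minimum at the reactant end of the path, unless something else is named. The charges are IAO charges and the bond orders are of Wiberg's kind, in the IAO basis. The bonds to look at are H3-O6, H3-C3 and S1-S4. In the calculation, once 1% of the stretch of the path in which the bonds change lies behind, the electronic energy at B3LYP-D3(BJ)/def2-SVP in the gas phase has come to 3.6 kcal/mol above the minimum at the reactant end of the path; H3-O6 measures 1.97 Å (bond order 0.06), H3-C3 measures 1.11 Å (0.87), S1-S4 measures 2.30 Å (0.70).

Where does the transition state lie? 49% of the stretch of the path in which the bonds change lies before the transition state. The climb to that saddle point comes out as a barrier of 14.1 kcal/mol in electronic energy above the minimum at the reactant end of the path at B3LYP-D3(BJ)/def2-SVP in the gas phase. Beside it stands a barrier of 25.2 kcal/mol in electronic energy above the minimum at the reactant end of the path at ωB97M-V/def2-TZVP//B3LYP-D3(BJ)/def2-SVP in the gas phase. How far have H3-O6, H3-C3 and S1-S4 moved there, taken as a group? The three forming and breaking bonds have made 51% of their change in bond order at the transition state, on average: by that measure (under 40% early, over 60% late) it is central; where it lies on the way, in per cent of the stretch, is another measure.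

Do H3-C3 and H3-O6 change together or one after the other? Along the path H3-C3 and H3-O6 change together. At the transition state, H3-C3 and H3-O6 are about equally far along. And where does S1-S4 stand at the transition state, beside H3-O6? At the transition state, H3-O6 and S1-S4 are about equally far along. How do the midpoints of the three bonds lie along the stretch? H3-O6 reaches half of its change at 48% of the stretch of the path in which the bonds change; H3-C3 reaches half of its change at 48% of that stretch; S1-S4 reaches half of its change at 49% of that stretch. Along the path the bonds change in one stage.

Next the atom to look at is H3, and the bond beside it is S1-S4. Once 77% of the stretch of the path in which the bonds change lies behind, the electronic energy at B3LYP-D3(BJ)/def2-SVP in the gas phase has come to 6.2 kcal/mol above the minimum at the reactant end of the path; H3-O6 measures 1.00 Å (bond order 0.76), H3-C3 measures 1.84 Å (0.10), S1-S4 measures 2.69 Å (0.22). The path goes on beyond the point at 77% of that stretch: the energy there is still 3.4 kcal/mol above the minimum at the product end of the path. The calculation gives a reaction energy that comes to 2.8 kcal/mol in electronic energy between the minima at the two ends of the path at B3LYP-D3(BJ)/def2-SVP in the gas phase. The def2-SVP basis is too small for the bonds of oxidised sulfur. B3LYP-D3(BJ)/def2-SVP puts this step's reaction energy too low: on the same geometries ωB97M-V/def2-TZVP gives +13.8 kcal/mol.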